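`Fc1cc(F)cc([C:5]2=[CH:3][C@@H:2]3O[C@H:9]2[CH:4]=[CH:7]3)c1>>Fc1cc(F)cc([C:5]#[CH:3])c1.o1[cH:2][cH:7][cH:4][cH:9]1`

`CC(=O)N(C)[C:5]1=[CH:3][C@H:2]2O[C@@H:9]1[CH:4]=[CH:7]2>>CC(=O)N(C)[C:5]#[CH:3].o1[cH:2][cH:7][cH:4][cH:9]1`

The pair shown is made of two reactions of a single class: each time, from left to right as drawn, a retro-Diels-Alder loss of an alkyne from a 7-oxanorbornadiene to a furan.

One group is exchanged between the two structures, the group on C5: the 3,5-difluorophenyl member has a benzene ring there, joined to C5 through a ring carbon and bearing two fluorine atoms, and the acetyl(methyl)amino member has a nitrogen atom there, bonded to C5, to a methyl group and to an acetyl group. On the left-hand side of each reaction stands one molecule, a six-membered carbon ring of C2, C3, C5, C9, C4 and C7, with an oxygen atom bridging C2 and C9 and with double bonds at C5-C3 and C7-C4. On the right-hand side of each reaction stand two molecules: the furan, a five-membered ring of the oxygen atom with C2, C7, C4 and C9, and the alkyne, which contains C5 and C3. In both members, C2-C3 and C9-C5 are gone. C5-C3 rises to a triple bond, C2-C7 and C4-C9 each rise to a double bond, and C7-C4 drops to a single bond. The changed group sits directly on C5, an atom whose bonds change, on both sides: on the left-hand side C5 is a ring carbon bonded to C9 and C3, and on the right-hand side it is one end of the alkyne, with C3 and its hydrogen at the other end.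

Structures are not part of the comparison: reactants and products are those optimised at B3LYP-D3(BJ)/def2-SVP for both levels; reaction energies are ranked with their signs, the more negative being the lower, and not ranked at 1.0 kcal/mol or less apart; either member's reaction energy is a difference between the separate, relaxed molecules of the two sides: right-hand side less left-hand side; neither the kind of energy nor the medium changes: each number is an electronic reaction energy in the gas phase.

The reaction energies at B3LYP-D3(BJ)/def2-SVP are 13.0 kcal/mol (the 3,5-difluorophenyl member) and 14.5 kcal/mol (the acetyl(methyl)amino member), so that the 3,5-difluorophenyl member lies 1.5 kcal/mol lower.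

The 3,5-difluorophenyl member has a reaction energy of 14.9 kcal/mol at ωB97M-V/def2-TZVP, the acetyl(methyl)amino member one of 17.1 kcal/mol: the 3,5-difluorophenyl member is lower in reaction energy by 2.2 kcal/mol.

On paper, the acetyl(methyl)amino member's reaction forwards and the 3,5-difluorophenyl member's backwards add up to an exchange, whose energy is the acetyl(methyl)amino member's reaction energy less the 3,5-difluorophenyl member's.

As the level changes, the 3,5-difluorophenyl member's reaction energy shifts by +1.9 kcal/mol, the acetyl(methyl)amino member's by +2.6 kcal/mol; the difference between the two changes by 0.7 kcal/mol, from +1.5 kcal/mol to +2.2 kcal/mol.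

Within the class (202 counted pairs from 157 reactions), the median sizes are 1.8 kcal/mol for the shift of a reaction energy and 0.4 kcal/mol for the change of a difference; in eight pairs out of ten the change stays at 1.2 kcal/mol or less; of 108 pairs with a lower member at B3LYP-D3(BJ)/def2-SVP, that member is still the lower at ωB97M-V/def2-TZVP in 98, the other one in none, and the call is too close in 10; this pair is one of the pairs counted for the class.

In the case of one more pair from this class, take the difference as it stands at B3LYP-D3(BJ)/def2-SVP and use that value at ωB97M-V/def2-TZVP: eight pairs out of ten stay within 1.2 kcal/mol; the lower member stays the lower in 98 of 108 pairs that can be ranked; a difference changes by 0.4 kcal/mol in the median, a reaction energy on its own shifts by 1.8 kcal/mol: at least twice as much; the 1.2 kcal/mol reflects how the differences scatter, not how accurate either level is.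

The rule, applied to this pair, misses by 0.7 kcal/mol, within the 1.2 kcal/mol allowed; the ranking is the same both times: the 3,5-difluorophenyl member lies lower at B3LYP-D3(BJ)/def2-SVP and at ωB97M-V/def2-TZVP.

How often such an estimate holds was counted on some computed cases of the class; for further cases it may hold less often.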